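The bonds to be made in `C[C:2](C)=[S+:8][O-:4].COC(C[C:5]#[CH:3])OC>>COC(C[C:5]1=[CH:3][C:2](C)(C)[S:8][O:4]1)OC` are C2-C3, which joins the carbon carrying two methyl groups to the hydrogen-bearing end of the alkyne, and O4-C5, which joins the oxygen to the alkyne's inner carbon; C2-S8 drops to a single bond, and C3-C5 passes from a triple to a double bond. The molecule on the left is the oxide of thioacetone, with its oxygen on sulfur: S8 holds a formal positive charge and O4 a formal negative charge. The molecule on the right is an alkyne whose inner carbon, C5, bears a methylene group. That methylene group is joined to an acetal carbon, which carries two methoxy groups and a hydrogen atom. The product holds a new ring of five atoms: C2 is now a saturated carbon bonded to S8 and C3, C5 is an alkene carbon bearing O4, and S8 and O4 are neutral.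

35 reactions that we have computed ourselves make up a card (the numbers of one class's reactions, counted together) of this reaction's class: each is, as drawn, a 1,3-dipolar cycloaddition of a sulfine (a thiocarbonyl oxide) to an alkyne; they all pair a thiocarbonyl S-oxide with a terminal alkyne; where a reaction has more than one path, the card counts the one that bonds the substituted carbon of the alkyne to the oxygen end of the dipole. Energies are electronic energies at ωB97M-V/def2-TZVP//B3LYP-D3(BJ)/def2-SVP in the gas phase; a barrier counts from the separated molecules. The barriers on the card centre on a median of 20.0 kcal/mol and, for eight of ten, stay between 18.5 kcal/mol and 23.1 kcal/mol. For a member left out, the estimate by the others' median lies 1.4 kcal/mol from its calculated barrier on the mean; it comes within two kcal/mol for 66% of the members. The estimate for this reaction is 19.9 kcal/mol: the median of the members beside it. The calculation on this reaction itself puts the barrier at 21.4 kcal/mol. Of the card's barriers eight in ten fill a range, and this one lies inside it. By 1.5 kcal/mol the estimate is too low: a miss about as large as the card's mean error, 1.4 kcal/mol. At the saddle point, eight of ten of the card's reactions show C2-C3 at 2.11 Å to 2.25 Å; estimate 2.15 Å, calculation 2.12 Å; eight of ten of the card's reactions show O4-C5 at 2.08 Å to 2.35 Å; estimate 2.25 Å, calculation 2.28 Å.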